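`O=[c:1]1[o:9][c:2](-c2ccc(C3OCCO3)s2)[n:7][s:4]1`

C2 of the five-membered ring carries a thiophene ring, joined through a carbon next to the thiophene sulfur, and C1 carries a doubly bound oxygen outside the ring: `O=[c:1]1[o:9][c:2](-c2ccc(C3OCCO3)s2)[n:7][s:4]1>>O=[C:1]=[O:9].c1cc([C:2]#[N+:7][S-:4])sc1C1OCCO1`. The step drawn here, read from left to right, is a loss of carbon dioxide from a 1,3,4-oxathiazol-2-one to a nitrile sulfide.

The left side is a single molecule. Its five-membered ring runs C1, O9, C2, N7, S4 and back to C1, with C1 standing between O9 and S4, and C2 between O9 and N7. At the other carbon next to the thiophene sulfur sits a dioxolane ring, bound through the carbon that lies between its two oxygens.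

The right side holds two molecules. One is carbon dioxide, made up of C1, O9 and the oxygen that stood outside the ring. The other is the nitrile sulfide, in which C2 bears the thiophene, N7 is drawn with a formal positive charge, and S4, at the end of the chain, is drawn with a formal negative charge.

Two bonds break, C2-O9 and S4-C1, and both are bonds of the five-membered ring. No bond is drawn between two atoms that were unbound on the left. C1-O9 rises to a double bond. C2-N7 rises to a triple bond. O9 ends up bound to C1 alone, and S4 to N7 alone.

The energies are electronic, in the gas phase; reaction energies are differences between the separate, relaxed molecules of the two sides; both levels are run on one set of geometries, from B3LYP-D3(BJ)/def2-SVP. For this step the calculation gives a reaction energy of 13.3 kcal/mol at B3LYP-D3(BJ)/def2-SVP and of 10.9 kcal/mol at B3LYP-D3(BJ)/def2-TZVP, a shift of -2.4 kcal/mol. In this class, with 261 steps counted, the median shift is -2.9 kcal/mol, with eight of ten between -3.2 kcal/mol and -2.2 kcal/mol; this step is among those counted and lies inside that span. With a further step of this class in hand, the reaction energy at B3LYP-D3(BJ)/def2-TZVP is estimated as the one at B3LYP-D3(BJ)/def2-SVP less 2.9 kcal/mol, usually to within 0.7 kcal/mol, that span's farthest reach from its median; what the margin covers is the shift's spread among the counted steps, not the error of either level. Worked on this step, 13.3 kcal/mol less 2.9 kcal/mol makes 10.4 kcal/mol, where B3LYP-D3(BJ)/def2-TZVP gives 10.9 kcal/mol, 0.5 kcal/mol away, inside the margin.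

How often such an estimate holds was counted on some computed cases of the class; for further cases it may hold less often.

This step's reaction energy is better taken from ωB97M-V/def2-TZVP, which on the same geometries gives +21.9 kcal/mol.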